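What has to be made and broken in `O[N:5]([N:1]=[O:9])[CH2:4][CH3:2]>>O[N:5]=[CH2:4].[O:9]=[N:1][CH3:2]`, and how far does its barrier depend on the kind of calculation?

One bond has to be made, C2-N1, and two have to be broken, C4-C2 and N5-N1. The steps of its class are taken from two public data sets and computed anew: those in which the same pattern of bonds between the same elements forms, breaks and changes in order.

Now take the molecule itself. The reactant `[CH3:2][CH2:4][N:5](O)[N:1]=[O:9]` is one neutral molecule with no ring and no formal charges. Three groups sit on N5: a hydroxyl group, a nitroso group made up of N1 and O9, and an ethyl group whose methylene carbon is C4 and whose methyl carbon is C2. N5 therefore carries three single bonds, to the hydroxyl oxygen, to N1 and to C4. N1 bears O9 through a double bond. C4 carries two hydrogens and C2 carries three. Read along the molecule, C2, C4, N5 and N1 make a chain of four atoms, and C2 and N1 are its two ends, with no bond between them in the reactant. The hydroxyl oxygen stays on N5 as drawn, and no hydrogen changes place between the two sides.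

C4-C2 breaks, which parts the methyl group from C4. N5-N1 breaks, which parts the nitroso group from N5. C2-N1 forms between the two ends of the chain, and C4-N5 rises to a double bond. The methyl group now stands on N1 in nitrosomethane, `[CH3:2][N:1]=[O:9]`, and C4 is a methylene end on the hydroxyl-bearing N5 in formaldehyde oxime, `[CH2:4]=[N:5]O`. At the saddle point, four of the five labelled atoms, C2, C4, N5 and N1, form a ring, and a bond that changes, N1-O9, lies outside it.

Electronic energies in the gas phase, barriers from the minimum at the reactant end of the path; both levels on geometries from B3LYP-D3(BJ)/def2-SVP. -1.2 kcal/mol: by so much this step's barrier moves from B3LYP/def2-SVP, 81.1 kcal/mol, to B3LYP-D3(BJ)/def2-SVP, 79.9 kcal/mol. In its class, 48 steps computed alike, the same change comes to -0.7 kcal/mol in the median and to between -1.4 kcal/mol and 0.0 kcal/mol in eight of ten: this step lies inside that span. A next step of this class computed alike: its barrier at B3LYP/def2-SVP plus the class's median, give or take 0.7 kcal/mol, is what to expect at B3LYP-D3(BJ)/def2-SVP: it held in eight of ten or more of these steps. This step's own sum, 80.4 kcal/mol, misses its barrier at B3LYP-D3(BJ)/def2-SVP by 0.5 kcal/mol: within the allowance; with nothing added the two barriers lie 1.2 kcal/mol apart; this step is one of the 48 steps counted.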